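The forecaster reasoned at once that the alkene in these structures should be strongly electron poor. The step as drawn is `COC(=O)[C:4]1=[CH:6]CCCC1=O.C[C:1](=[O:3])[O:5][OH:8]>>COC(=O)[C@@:4]12C(=O)CCC[C@@H:6]1[O:8]2.C[C:1]([OH:3])=[O:5]`. As drawn, from left to right, this step is an epoxidation of an alkene by a peracid (the Prilezhaev reaction). Partner A is `COC(=O)[C:4]1=[CH:6]CCCC1=O`, which bears C4 and C6, and partner B is `C[C:1](=[O:3])[O:5][OH:8]`, which bears C1, O3, O5, O8 and H8. Partner A carries a six-membered ring, in which C4 bears the ester group and is joined to the ring ketone carbon, while C6 bears one hydrogen. The oxygen O8 leaves partner B and comes to bridge C4 and C6. C4-O8 and C6-O8 form, O8-O5 breaks, O8-H8 breaks and H8-O3 forms. The ring of partner A stays intact, and the ester group takes no part in the bonds that change.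

The forecaster reasoned that the ester group and the ring ketone at C4 should slow the transfer of oxygen because the alkene should have to donate electron density into the weak oxygen-oxygen bond. The forecaster concluded that the barrier should stand above that of a plain cyclohexene. It reasoned that counting from a complex of the two partners should add further to the barrier. The transfer itself was expected to be asymmetric. The forecaster mistakenly argued that polarization should place the larger donor coefficient on C6, which is in fact the electrophilic end of the alkene, with the larger acceptor coefficient. On the forecaster's premise, the new bond C6-O8 should be shorter and more developed than C4-O8. The forecaster concluded that the transition state should be central, midway between reactants and products.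

The calculation locates a saddle point with a single imaginary frequency of 470i cm-1. The path has a single stage. At this saddle point the optimised structure has C6-O8 measuring 1.91 Å at the transition state, on the way to C6-O8 measuring 1.44 Å at the product end of the path. The blind forecast of 1.98 Å for C6-O8 at the transition state was 0.07 Å too long, which counts as a hit. The bond to the other alkene carbon shows C4-O8 measuring 2.12 Å, with C4-O8 measuring 1.43 Å at the product end of the path as its end point. The blind forecast of 2.25 Å for C4-O8 at the transition state was 0.13 Å too long, which counts as a hit. The bond that must break in partner B is O8-O5, with O8-O5 measuring 1.43 Å at the reactant end of the path and O8-O5 measuring 1.86 Å at the transition state. For the hydrogen H8, O8-H8 at the transition state, 1.02 Å, is shorter than H8-O3, 1.58 Å.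

How far have these bonds come? By bond order is meant the Wiberg bond order in the IAO basis, by charge the IAO charge, at B3LYP-D3(BJ)/def2-SVP. The bond order of C4-O8 at the transition state, 0.28, is smaller than that of C6-O8, 0.40. The bond order of O8-H8 at the transition state, 0.69, is larger than that of O8-O5, 0.49. Turning to progress, C6-O8 stands at 45% of its change in bond order at the transition state, while C4-O8 stands at 31% of its change in bond order. In partner B, O8-O5 stands at 50% of its change in bond order, and O8-H8 stands at 10% of its change in bond order. Across the step, the several forming and breaking bonds have made 32% of their change in bond order on average, and the structure carries a synchronicity of 0.75 at the transition state. The blind forecast that the transition state would be central does not hold: the saddle point is early.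

On the electronic side, partner A has given up 0.28 e of charge at the transition state, and partner B has taken up 0.28 e of charge at the transition state. For the frontier orbitals, the gap from the HOMO of partner A to the LUMO of partner B at B3LYP-D3(BJ)/def2-SVP, 6.3 eV, is larger than the gap from the HOMO of partner B to the LUMO of partner A at B3LYP-D3(BJ)/def2-SVP, 5.9 eV.

What remains is the energy of the step. For this, energies are given in electronic energy at ωB97X-D/def2-TZVP//B3LYP-D3(BJ)/def2-SVP in the gas phase and a barrier is counted from the complex of the two partners, unless something else is named. Deforming the two partners to their saddle-point shapes carries a cost, and the electronic distortion energy of partner A at B3LYP-D3(BJ)/def2-SVP in the gas phase, 3.0 kcal/mol, is smaller than that of partner B, 29.5 kcal/mol. Between the deformed partners the calculation has an electronic interaction energy of -18.3 kcal/mol between the two distorted partners at the transition state at B3LYP-D3(BJ)/def2-SVP in the gas phase. The whole step comes with a -45.5 kcal/mol reaction energy at ωB97X-D/def2-TZVP//B3LYP-D3(BJ)/def2-SVP in the gas phase, in electronic energy, between the minima at the two ends of the path. From the separated molecules the computed climb is a barrier of 14.1 kcal/mol at B3LYP-D3(BJ)/def2-SVP in the gas phase, in electronic energy, above the separated molecules. The climb from the complex comes out as a barrier of 36.0 kcal/mol at ωB97X-D/def2-TZVP//B3LYP-D3(BJ)/def2-SVP in the gas phase, in electronic energy, above the complex of the two partners. The blind forecast of 25.0 kcal/mol for the barrier in electronic energy above the complex of the two partners at ωB97X-D/def2-TZVP//B3LYP-D3(BJ)/def2-SVP in the gas phase was 11.0 kcal/mol too low.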